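I look at the groups on the reacting atoms in `C[C:9]1(C)[CH:8]=[CH:4][CH:5]=[C:2](CC#N)[S:7]1>>C[C:9](C)=[CH:8]/[CH:4]=[CH:5]\[C:2](CC#N)=[S:7]`. C9 is the saturated ring carbon, and it carries two methyl groups. S7 sits in the ring between C9 and C2. C2 carries a methylene group, and that methylene carries the cyano group. The ring has six atoms as drawn. On the right the ring is gone. S7-C9 breaks. S7-C2 rises to a double bond. C9-C8 and C4-C5 each rise to a double bond. C8-C4 and C5-C2 each drop to a single bond. The step drawn here, read from left to right, is a six-electron ring opening of a 2H-thiopyran, in which the bond from sulfur to the saturated ring carbon breaks, to an open-chain thiocarbonyl compound with a cis middle double bond.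

The saddle point and the minima on both sides were optimised at B3LYP-D3(BJ)/def2-SVP, in gas phase. Every other level I use is a single point on those geometries. Now my questions. How high is the barrier at each level? What reaction energy does each level give? How far does each barrier sit from the value at the geometry's own level?

I begin with the geometry's own level. The setting, unless another is named: electronic energy, B3LYP-D3(BJ)/def2-SVP, the gas phase, with a barrier measured from the reactant at its lowest located minimum. There the calculation gives a barrier of 23.7 kcal/mol at B3LYP-D3(BJ)/def2-SVP in the gas phase, in electronic energy, above the reactant at its lowest located minimum. I commit to that as my reference. Next I write down a barrier of 23.4 kcal/mol at B3LYP/def2-SVP//B3LYP-D3(BJ)/def2-SVP in the gas phase, in electronic energy, above the reactant at its lowest located minimum. I change the basis set now and note a barrier of 24.0 kcal/mol at B3LYP-D3(BJ)/def2-TZVP//B3LYP-D3(BJ)/def2-SVP in the gas phase, in electronic energy, above the reactant at its lowest located minimum. Another name comes up, and with it a barrier of 28.7 kcal/mol at PBE0-D3(BJ)/def2-TZVP//B3LYP-D3(BJ)/def2-SVP in the gas phase, in electronic energy, above the reactant at its lowest located minimum. Two levels remain. One of them gives a barrier of 29.7 kcal/mol at M06-2X/6-311+G(d,p)//B3LYP-D3(BJ)/def2-SVP in the gas phase, in electronic energy, above the reactant at its lowest located minimum. The other brings a barrier of 29.2 kcal/mol at ωB97X-D/6-311+G(d,p)//B3LYP-D3(BJ)/def2-SVP in the gas phase, in electronic energy, above the reactant at its lowest located minimum.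

Now the reaction energies, in the same order of levels. I start with a reaction energy of 14.4 kcal/mol at B3LYP-D3(BJ)/def2-SVP in the gas phase, in electronic energy, between the reactant and the product, each at its lowest located minimum. Beside it I set a reaction energy of 11.2 kcal/mol at B3LYP/def2-SVP//B3LYP-D3(BJ)/def2-SVP in the gas phase, in electronic energy, between the reactant and the product, each at its lowest located minimum. With the basis set changed, I note a reaction energy of 13.6 kcal/mol at B3LYP-D3(BJ)/def2-TZVP//B3LYP-D3(BJ)/def2-SVP in the gas phase, in electronic energy, between the reactant and the product, each at its lowest located minimum. Then I have a reaction energy of 19.1 kcal/mol at PBE0-D3(BJ)/def2-TZVP//B3LYP-D3(BJ)/def2-SVP in the gas phase, in electronic energy, between the reactant and the product, each at its lowest located minimum. After that comes a reaction energy of 19.1 kcal/mol at M06-2X/6-311+G(d,p)//B3LYP-D3(BJ)/def2-SVP in the gas phase, in electronic energy, between the reactant and the product, each at its lowest located minimum. I close the list with a reaction energy of 17.6 kcal/mol at ωB97X-D/6-311+G(d,p)//B3LYP-D3(BJ)/def2-SVP in the gas phase, in electronic energy, between the reactant and the product, each at its lowest located minimum.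

Back to the barriers, and to my last question. I take the levels in the same order and settle them one at a time. In electronic energy in the gas phase, the change from B3LYP-D3(BJ)/def2-SVP to B3LYP/def2-SVP//B3LYP-D3(BJ)/def2-SVP moves the barrier, counted from the reactant at its lowest located minimum, by 0.3 kcal/mol: the two values count as about the same. I write that down and go on. In electronic energy in the gas phase, the change from B3LYP-D3(BJ)/def2-SVP to B3LYP-D3(BJ)/def2-TZVP//B3LYP-D3(BJ)/def2-SVP moves the barrier, counted from the reactant at its lowest located minimum, by 0.3 kcal/mol: the two values count as about the same. Now the next level. In electronic energy in the gas phase, the change from B3LYP-D3(BJ)/def2-SVP to PBE0-D3(BJ)/def2-TZVP//B3LYP-D3(BJ)/def2-SVP raises the barrier, counted from the reactant at its lowest located minimum, by 5.0 kcal/mol. I keep going. In electronic energy in the gas phase, the change from B3LYP-D3(BJ)/def2-SVP to M06-2X/6-311+G(d,p)//B3LYP-D3(BJ)/def2-SVP raises the barrier, counted from the reactant at its lowest located minimum, by 6.0 kcal/mol. One remains. In electronic energy in the gas phase, the change from B3LYP-D3(BJ)/def2-SVP to ωB97X-D/6-311+G(d,p)//B3LYP-D3(BJ)/def2-SVP raises the barrier, counted from the reactant at its lowest located minimum, by 5.5 kcal/mol.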